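`COc1ccc(/[CH:8]=[CH:2]/[CH2:5][O:3][C:1]#[N:7])cc1`

The ring where the bonds change has six atoms: N7, C1, O3, C5, C2 and C8. Notes on the reactant, `COc1ccc(/[CH:8]=[CH:2]/[CH2:5][O:3][C:1]#[N:7])cc1`: reading along the chain, N7 is the nitrogen of the cyano group and C1 is that group's carbon, with a triple bond between them. O3 is the oxygen joining C1 to the methylene carbon C5. C5 is attached to C2, and C2 and C8 are the two alkene carbons. The alkene is drawn E, with C5 on C2 and the aryl group on C8 trans to each other. C2 and C8 each carry one hydrogen, and C5 carries two.

Substituents: the only group on the reacting atoms, apart from those hydrogens, is the aryl group on C8. It is a benzene ring with a methoxy group para to the point where C8 is attached. Nothing else is attached to the chain, and the end of the ring at N7 carries no substituent at all.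

What happens in this one step: a new bond forms between N7 and C8, and O3-C5 breaks. Around the ring, the other four bonds shift to match. C1-O3 rises to a double bond, C5-C2 rises to a double bond, N7-C1 drops to a double bond, and C2-C8 drops to a single bond.

The product is `COc1ccc([C@H:8]([CH:2]=[CH2:5])[N:7]=[C:1]=[O:3])cc1`. C1 now has double bonds to both N7 and O3, and this unit hangs from C8 through N7. C8 has become a stereocentre, drawn with one configuration, and holds four different things: its hydrogen, the aryl group with its methoxy group unchanged, N7, and C2. C2 and C5 now form a terminal vinyl group on C8, with C5 as the methylene end.

As drawn, this reaction is a [3,3]-sigmatropic rearrangement of an allylic cyanate or thiocyanate to an isocyanate or isothiocyanate; a card of that class is counted over 46 such reactions that we have computed ourselves, each with a path that joins its two ends; all of them vary in the (E) group on the end carbon of the allyl part of the cyanate. A barrier counts from the minimum at the reactant end of the path; all energies are electronic, at ωB97M-V/def2-TZVP//B3LYP-D3(BJ)/def2-SVP in the gas phase. The card's median barrier is 18.0 kcal/mol, and eight of ten of its barriers lie between 13.1 kcal/mol and 19.0 kcal/mol. The card's test on itself: each member is left out in turn and given the median of the others; the mean absolute error is 1.6 kcal/mol, and 76% of the estimates lie within two kcal/mol. The card's estimate for this reaction, made without it, comes to 18.0 kcal/mol. Computed for this reaction itself, the barrier is 16.9 kcal/mol. This barrier lies inside the span in which eight of ten of the card's barriers lie. The estimate missed by 1.1 kcal/mol, too high; that is about as large as the card's mean error of 1.6 kcal/mol. At the saddle point, N7-C8 measures 2.42 Å to 2.59 Å in eight of ten of the card's reactions, 2.49 Å by the card's estimate and 2.58 Å in the calculation; O3-C5 measures 2.03 Å to 2.10 Å in eight of ten of the card's reactions, 2.06 Å by the card's estimate and 2.12 Å in the calculation. By how far its bonds have changed, this is an early transition state.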